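How far along its path does the saddle point of this step lie, and how does that compare with other steps of its kind?

Let us begin with what sits on the reacting atoms in the reaction as drawn: `O=c1o[c:3](-c2ccccc2)[cH:4][cH:5][cH:9]1.[CH:6]#[CH:1]>>O=C1O[C@@:3]2(c3ccccc3)[CH:4]=[CH:5][C@@H:9]1[CH:6]=[CH:1]2`.

The step drawn here, read from left to right, is a Diels-Alder reaction of a 2-pyrone with an alkyne.

On the pyrone, C3 carries the phenyl group and is also bonded to the ring oxygen. C9, at the other end of the four-carbon stretch C3, C4, C5, C9, carries one hydrogen and stands next to the carbonyl carbon of the ring ester group. C4 and C5, the two atoms between those ends, carry one hydrogen each. The alkyne carries hydrogen alone: C6 has one and C1 has one. The two ends of the pyrone stretch therefore differ as drawn: one bears a phenyl group and the ring oxygen, and the other bears a hydrogen and the carbonyl carbon. The two alkyne carbons are alike.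

Now let us trace the bonds. The pyrone is a six-membered ring of five carbons and one oxygen, which run in this order: the unlabelled carbonyl carbon, the ring oxygen, C3, C4, C5 and C9, and back to the carbonyl carbon. Written with alternating bonds, the ring has double bonds at C4-C3 and C9-C5, with the single bond C5-C4 between them. The alkyne has its triple bond at C6-C1.

Two bonds form: C9-C6 joins the hydrogen-bearing end of the stretch to C6, and C3-C1 joins the phenyl-bearing end to C1. In the same step, C4-C3 drops to a single bond, C9-C5 drops to a single bond, and C5-C4 rises to a double bond. C6-C1 goes from a triple to a double bond. The ring ester group stays whole, with its oxygen still on C3 and its carbonyl carbon still on C9.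

The product is a bicyclic molecule with C3 and C9 as bridgeheads, linked by three bridges of two atoms each: C4 and C5, C1 and C6, and the oxygen and carbonyl carbon of the ester group. C3 now carries the phenyl group, the ring oxygen, C4 and C1. C9 carries its hydrogen, the carbonyl carbon, C5 and C6.

A bond's progress is the share made of its change in Wiberg bond order from end to end of the path; the energies, electronic, in the gas phase, at B3LYP-D3(BJ)/def2-SVP, count from the complex of the two partners.

This step's barrier is 27.3 kcal/mol and its reaction energy -25.0 kcal/mol.

The saddle point has C9-C6 at 2.17 Å (bond order 0.36) and C3-C1 at 2.23 Å (bond order 0.33).

At the saddle point the two forming bonds have come 35% of their way on the mean; its class, 234 steps computed alike, has a median of 33%, with eight of ten from 31% to 35%: this step lies at the upper edge of that span, within a point of its end.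

Up to a reaction energy of -32.0 kcal/mol, their median, these steps make up the more downhill half, with saddle points at a median of 32%; the other half at 34%: in this class the bonds have come less far at the saddle points of the more downhill steps; this step is of the less downhill half.

Its class beside two others computed alike, in the order of their median reaction energies; each gives that median and the median of how far the bonds have come at the saddle points: a Curtius rearrangement, 223 steps: -47.6 kcal/mol, 34%; this step's class, 234 steps: -32.0 kcal/mol, 33%; a loss of carbon dioxide from a 4-alkylidene beta-lactone to an allene, 39 steps: -3.5 kcal/mol, 61%.

On a next step of this step's class allow for 2 points to either side of the class's median: eight of ten or more of its steps lie within that; less far the more downhill that next step is. At the more reliable ωB97M-V/def2-TZVP the median reaction energy for the Curtius rearrangement would be about -56 kcal/mol in place of -47.6 kcal/mol.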